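Could you walk me through which bonds change in `CO[C:6]([N-:3][N+:1]#[C:5]C)=[C:7](C)[CH3:8]>>CO/[C:6](=[N:3]/[N:1]=[CH:5]/C)[C:7](C)=[CH2:8]`?

The bond H8-C5 has to be made and the bond H8-C8 has to be broken, so the hydrogen H8 passes from C8 to C5. The step drawn here, read from left to right, is a [1,6] shift of hydrogen from a methyl group, cis to the dipole on the far carbon of the vinyl group, to the nitrile carbon of an N-vinyl nitrile imine, giving an azine. This shift is one of two rival steps of this nitrile imine, and this calculation does not show it to beat the other, ring closure to a 4H-pyrazole; with an alkoxy group on its inner carbon the product has an azine's skeleton, but strictly it is a hydrazonate ester.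

Start with the reactant, `C[C:5]#[N+:1][N-:3][C:6](OC)=[C:7](C)[CH3:8]`. Its chain of heavy atoms runs C5, N1, N3, C6, C7, C8. C5 bears a methyl group and is triple-bonded to N1. N1 carries the positive formal charge, and N3, bonded to it, carries the negative one. N3 is bonded to C6, which bears a methoxy group and is double-bonded to C7. C7 bears two methyl groups, and one of them is C8, the carbon that holds H8. Giving up H8 makes C8 a methylene end: C8-C7 rises to a double bond, and C7-C6 drops to a single bond. C6-N3 rises to a double bond, and the formal charges on N1 and N3 are gone. N1-C5 drops to a double bond in the product, `[CH2:8]=[C:7](C)/[C:6](=[N:3]\[N:1]=[CH:5]\C)OC`, and C5 now bears the former H8 beside its methyl group.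

On geometries from B3LYP-D3(BJ)/def2-SVP throughout: electronic energies in the gas phase, with barriers from the reactant at its lowest located minimum. At B3LYP-D3(BJ)/def2-SVP this step's barrier is 20.6 kcal/mol, at ωB97M-V/def2-TZVP 23.3 kcal/mol: a move by +2.7 kcal/mol. Computed alike, 99 steps of its class show a median move of +1.3 kcal/mol; eight of ten of those steps lie between -0.2 kcal/mol and +2.3 kcal/mol: this step lies over the upper end of that span. The steps scatter around the class's median move, +1.3 kcal/mol, by more than its size, so mind the allowance first; the barrier at ωB97M-V/def2-TZVP of a next step computed alike is estimated by its barrier at B3LYP-D3(BJ)/def2-SVP with the class's median added, give or take 1.5 kcal/mol: eight of ten or more of the counted steps lay inside. Taken as it is, this step's barrier at B3LYP-D3(BJ)/def2-SVP misses the one at ωB97M-V/def2-TZVP by 2.7 kcal/mol; with the median added the sum reads 21.9 kcal/mol and misses by 1.4 kcal/mol: within the allowance; the allowance is the greater distance from the median to an end of the span, so a step past the end nearer the median may still lie within it. This step is one of the 99 steps counted.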